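What is the barrier of the step `C=C/[CH:7]=[N+:1](/C)[O-:3].CC/[CH:8]=[N:4]/C>>C=C[C@@H:7]1[N:1](C)[O:3][N:4](C)[C@@H:8]1CC`, and which different numbers can be quoted for its one saddle point?

The answer starts at the reacting atoms. In the nitrone, C7 carries a vinyl group and a hydrogen and is double-bonded to N1. N1 bears a methyl group and a formal positive charge, and O3, attached to N1, bears a formal negative charge. In the imine, C8 carries an ethyl group and a hydrogen and is double-bonded to N4, which bears a methyl group. C7-C8 forms and O3-N4 forms. C7-N1 drops to a single bond, and in the same step C8-N4 drops to a single bond. The product holds a ring of five atoms, with the vinyl group and the ethyl group on neighbouring ring carbons and a methyl group on each ring nitrogen, and it carries no formal charge. The step drawn here, read from left to right, is a 1,3-dipolar cycloaddition of a nitrone to an imine. This way round is one of two ways in which these two partners could add; calculation alone does not settle which way such partners take in an experiment. The saddle point in question is the exo one.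

Three things stay open. How high does that saddle point lie above the two separated molecules? How far does the number move when the energy is taken at other levels on the same structures? And what happens to it once a solvent enters the calculation?

One convention comes first: energies are given in electronic energy at ωB97M-V/def2-TZVP//B3LYP-D3(BJ)/def2-SVP in the gas phase and a barrier is counted from the separated molecules, unless something else is named. In those terms the calculation finds a barrier of 32.9 kcal/mol above the separated molecules, in electronic energy at ωB97M-V/def2-TZVP//B3LYP-D3(BJ)/def2-SVP in the gas phase.

Other levels come next. Level after level on the same structures (the saddle point and the minima on both sides, from B3LYP-D3(BJ)/def2-SVP), the barrier in electronic energy above the separated molecules in the gas phase reads 28.7 kcal/mol at B3LYP-D3(BJ)/def2-SVP, 29.2 kcal/mol at M06-2X/6-31G(d), 29.2 kcal/mol at ωB97X-D/def2-SVP and 32.9 kcal/mol at ωB97M-V/def2-TZVP. The level of the geometries serves as the reference for two of these values. With B3LYP-D3(BJ)/def2-SVP as the reference, M06-2X/6-31G(d)//B3LYP-D3(BJ)/def2-SVP moves the barrier, counted from the separated molecules, by no more than 0.5 kcal/mol, in electronic energy in the gas phase: the two values count as about the same. With B3LYP-D3(BJ)/def2-SVP as the reference, ωB97X-D/def2-SVP//B3LYP-D3(BJ)/def2-SVP moves the barrier, counted from the separated molecules, by no more than 0.5 kcal/mol, in electronic energy in the gas phase: the two values count as about the same.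

Solvent comes last, with two solvents and two treatments for each. For the first solvent, at B3LYP-D3(BJ)/def2-SVP, in electronic energy, a conductor-like polarizable continuum model of acetonitrile in place of the gas phase raises the barrier, counted from the separated molecules, by 1.9 kcal/mol, while at B3LYP-D3(BJ)/def2-SVP, in electronic energy, the SMD (solvation model based on density) continuum model of acetonitrile in place of the gas phase raises the barrier, counted from the separated molecules, by 1.6 kcal/mol. For the second solvent, at B3LYP-D3(BJ)/def2-SVP, in electronic energy, a conductor-like polarizable continuum model of toluene in place of the gas phase raises the barrier, counted from the separated molecules, by 1.1 kcal/mol, while at B3LYP-D3(BJ)/def2-SVP, in electronic energy, the SMD (solvation model based on density) continuum model of toluene in place of the gas phase raises the barrier, counted from the separated molecules, by 1.9 kcal/mol.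

Where does the step lead? The step has a 19.1 kcal/mol reaction energy between the minima at the two ends of the path, in electronic energy at B3LYP-D3(BJ)/def2-SVP in the gas phase. The path shows an 11.3 kcal/mol reaction energy between the minima at the two ends of the path, in electronic energy at ωB97M-V/def2-TZVP//B3LYP-D3(BJ)/def2-SVP in the gas phase.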